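Here is the step as drawn, with its labels: `N#CC[N:2]=[N+:8]=[N-:5].C[Si](C)(C)OC[C:3]#[CH:9]>>C[Si](C)(C)OC[c:3]1[n:2](CC#N)[n:8][n:5][cH:9]1`. On the left, N2 carries a methylene that leads on to a cyano group, and N2, N8 and N5 make a chain of three nitrogens, with a formal positive charge on N8 and a formal negative charge on N5. C3 carries a methylene bound to an oxygen, and that oxygen leads to a silicon with three methyl groups. C9, the other end of the triple bond, carries a hydrogen.

Partner A is `N#CC[N:2]=[N+:8]=[N-:5]`, which bears N2, N5 and N8, and partner B is `[CH:9]#[C:3]CO[Si](C)(C)C`, which bears C3 and C9. The step drawn here, read from left to right, is a 1,3-dipolar cycloaddition of an azide to an alkyne.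

Two bonds form, N2-C3 and N5-C9. The product holds a five-membered ring of three nitrogens and two carbons. In that ring the two side chains stand on neighbouring atoms, N2 and C3, and C9 keeps its hydrogen. The cyano group and the silicon are drawn unchanged.

How long are the new bonds at the saddle point? The optimised structure has N2-C3 at 2.22 Å and N5-C9 at 2.16 Å at the transition state. The ring itself has an N2-C3 distance of 1.37 Å at the product end of the path and an N5-C9 distance of 1.36 Å.

How far has each bond come in its electronic change? Here charges are IAO charges and bond orders are Wiberg bond orders in the IAO basis, at B3LYP-D3(BJ)/def2-SVP. In the calculation, N2-C3 has made 20% of its change in bond order at the transition state, and N5-C9 has made 23% of its change in bond order. Which of the two has come further? At the transition state, N5-C9 and N2-C3 are about equally far along.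

Where between reactant and product does this point lie? On average the two forming bonds stand at 21% of their change in bond order at the transition state, and the transition state is early. How many stages does the path have? The path runs in one stage.

What has become of the bonds already present? The saddle point carries a bond order of 2.54 for C3-C9 at the transition state and a bond order of 2.13 for N8-N5.

Which partner gives electrons on the way there? Partner B has given up 0.03 e of charge at the transition state, and partner A has taken up 0.03 e of charge at the transition state. Of the two possible orbital pairings, the gap from the HOMO of partner A to the LUMO of partner B at B3LYP-D3(BJ)/def2-SVP, 8.5 eV, is larger than the gap from the HOMO of partner B to the LUMO of partner A at B3LYP-D3(BJ)/def2-SVP, 5.8 eV.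

How high is the climb? From here on, energies are given in electronic energy at ωB97X-D/def2-TZVP//B3LYP-D3(BJ)/def2-SVP in the gas phase and a barrier is counted from the separated molecules, unless something else is named. The climb comes out as a barrier of 15.4 kcal/mol at ωB97X-D/def2-TZVP//B3LYP-D3(BJ)/def2-SVP in the gas phase, in electronic energy, above the separated molecules.

What does it cost to bend each partner into shape? The electronic distortion energy of partner A at B3LYP-D3(BJ)/def2-SVP in the gas phase, 18.2 kcal/mol, is larger than that of partner B, 7.2 kcal/mol. With the attraction between the bent partners brought in, the 18.2 kcal/mol of electronic energy to distort partner A, the 7.2 kcal/mol of electronic energy to distort partner B and the electronic interaction energy of -20.0 kcal/mol between them add up to the barrier of 5.4 kcal/mol in electronic energy above the separated molecules at B3LYP-D3(BJ)/def2-SVP in the gas phase.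

Where does the step end, once the ring is closed? Its end lies at a -77.6 kcal/mol reaction energy at ωB97X-D/def2-TZVP//B3LYP-D3(BJ)/def2-SVP in the gas phase, in electronic energy, between the separate, relaxed molecules of the two sides.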